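`C[Si](C)(C)/[CH:4]=[CH:5]/[C:2](C)=[CH2:6].N#C[C:9]#[CH:8]`

The question is what barrier this step has in two kinds of calculation on one set of geometries, where it stands among the steps of its class, and what to allow for on a next step of that class. A trimethylsilyl group sits on C4 and a methyl group on C2 of the diene `C[Si](C)(C)/[CH:4]=[CH:5]/[C:2](C)=[CH2:6]`, and a cyano group sits on C9 of `N#C[C:9]#[CH:8]`; the reaction as drawn is `C[Si](C)(C)/[CH:4]=[CH:5]/[C:2](C)=[CH2:6].N#C[C:9]#[CH:8]>>C[Si](C)(C)[C@@H:4]1[CH:5]=[C:2](C)[CH2:6][C:9](C#N)=[CH:8]1`. The step drawn here, read from left to right, is a Diels-Alder reaction with an alkyne as the dienophile. In the diene, C5-C4 and C6-C2 are the two double bonds, joined by the single bond C2-C5, and C6 is a methylene end. In the alkyne, C9-C8 is the triple bond, and C8 carries a hydrogen. Two bonds form: C6-C9 joins the methylene end to the alkyne carbon with the cyano group, and C4-C8 joins the carbon with the silyl group to the alkyne carbon with the hydrogen. C6-C2 and C5-C4 drop to single bonds, C2-C5 rises to a double bond, and C9-C8 drops to a double bond. The product `C[C:2]1=[CH:5][C@@H:4]([Si](C)(C)C)[CH:8]=[C:9](C#N)[CH2:6]1` holds a new six-membered carbon ring, in which C4 is now a stereocentre bearing the trimethylsilyl group and a hydrogen, and C6 is a ring methylene. The geometries come from B3LYP-D3(BJ)/def2-SVP; the barriers, electronic energies in the gas phase, count from the separated molecules. This step's barrier is 14.0 kcal/mol at B3LYP-D3(BJ)/def2-SVP and 16.4 kcal/mol at B3LYP-D3(BJ)/def2-TZVP: it moves by +2.4 kcal/mol. The moves of 377 steps computed alike in its class have the median +2.9 kcal/mol; eight of ten are found in the span from +2.1 kcal/mol to +4.0 kcal/mol: this step lies inside that span. Take the barrier at B3LYP-D3(BJ)/def2-SVP of a next step computed alike and add the median of its class; the barrier at B3LYP-D3(BJ)/def2-TZVP should lie within 1.1 kcal/mol of that: of the steps counted, eight of ten or more bear that out. With nothing added this step's barriers at B3LYP-D3(BJ)/def2-SVP and at B3LYP-D3(BJ)/def2-TZVP lie 2.4 kcal/mol apart; adding the median gives 16.9 kcal/mol and leaves 0.5 kcal/mol: within the allowance. This step does not belong to the 377 steps counted.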